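Student: In `CC(=O)[C:3]#[N+:1][O-:6].CC[C:7](C(F)F)=[O:2]>>CC[C@@:7]1(C(F)F)[O:6][N:1]=[C:3](C(C)=O)[O:2]1`, I can see C3-O2 and O6-C7 being made, but which bonds are broken, and what is each molecule?

Tutor: Let us read the drawing patiently. As drawn, from left to right, this step is a 1,3-dipolar cycloaddition of a nitrile oxide to a carbonyl group. On the left side, C3, N1 and O6 form a chain. C3 is triple-bonded to N1, which bears a formal positive charge, and O6, singly bonded to N1, bears a formal negative charge. C3 also carries an acetyl group. The other molecule is a ketone: its carbonyl carbon, C7, is double-bonded to O2 and carries an ethyl group and a difluoromethyl group. You have the two new bonds right. C3-O2 joins the ketone's oxygen to the carbon of the nitrile oxide, and O6-C7 joins the oxygen of the nitrile oxide to the ketone's carbon. No pair of atoms comes apart in this step; what is given up is multiple bonding. O2-C7 drops to a single bond, and C3-N1, triple on the left, is double on the right. The right side is one uncharged molecule, with a five-membered ring of C7, O6, N1, C3 and O2. C7 now bears two ring oxygens, the ethyl group and the difluoromethyl group, and it is drawn with a defined configuration.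

The geometries come from B3LYP-D3(BJ)/def2-SVP and stay the same at both levels; all energies are electronic energies in the gas phase; by reaction energy is meant the difference between the separate, relaxed molecules of the two sides. At B3LYP-D3(BJ)/def2-SVP this step's reaction energy is -34.2 kcal/mol; at B3LYP-D3(BJ)/def2-TZVP it is -29.6 kcal/mol, a shift of +4.6 kcal/mol. Over 75 counted steps of this class, the median shift is +3.9 kcal/mol, with eight of ten between +2.8 kcal/mol and +4.9 kcal/mol; among those counted, this step lies inside that span. For a further step in this class, add 3.9 kcal/mol to the value at B3LYP-D3(BJ)/def2-SVP, and the result estimates that step's reaction energy at B3LYP-D3(BJ)/def2-TZVP, give or take 1.1 kcal/mol, that span's farthest reach from its median; what the margin covers is the shift's spread among the counted steps, not the error of either level. On this step: -34.2 kcal/mol plus 3.9 kcal/mol gives -30.3 kcal/mol; the calculation at B3LYP-D3(BJ)/def2-TZVP has -29.6 kcal/mol, a gap of 0.7 kcal/mol, inside the margin; without the median shift the two values lie 4.6 kcal/mol apart. On the same geometries the more reliable ωB97M-V/def2-TZVP gives this step a reaction energy of -41.9 kcal/mol.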